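`C[C:3](=[O:6])[C:9](C1CCC1)=[C:8]=[O:7].FC(F)(F)[CH:2]=[O:4]`

Notes to self, reading the drawing first. On the left, C3 carries a methyl group and a double bond to O6, and its neighbour C9 carries a cyclobutyl group. C2 carries a hydrogen and a trifluoromethyl group and has a double bond to O4. The step as drawn: `C[C:3](=[O:6])[C:9](C1CCC1)=[C:8]=[O:7].FC(F)(F)[CH:2]=[O:4]>>C[C:3]1=[C:9](C2CCC2)[C:8](=[O:7])[O:4][C@@H:2](C(F)(F)F)[O:6]1`. As drawn, from left to right, this step is a [4+2] cycloaddition of an alpha-oxoketene with a carbonyl compound to a 1,3-dioxin-4-one.

Now the molecules one at a time. The alpha-oxoketene `C[C:3](=[O:6])[C:9](=[C:8]=[O:7])C1CCC1` has C9 between C3 and C8, and C8 is the central carbon of the ketene unit, with double bonds to C9 and to O7. The carbonyl compound `[O:4]=[CH:2]C(F)(F)F` is trifluoroacetaldehyde, with C2 as its aldehyde carbon and O4 as its oxygen. The right-hand side is one molecule, `C[C:3]1=[C:9](C2CCC2)[C:8](=[O:7])[O:4][C@@H:2](C(F)(F)F)[O:6]1`, and every atom of both reactants is in it. Its ring runs C3, C9, C8, O4, C2, O6 and back to C3.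

Two bonds form, both between the partners: O6-C2 joins the ketone oxygen to the aldehyde carbon, and C8-O4 joins the ketene carbon to the aldehyde oxygen. O6-C3 drops to a single bond, C9-C8 drops to a single bond, C2-O4 drops to a single bond, and C3-C9 rises to a double bond, the one carbon-carbon double bond in the ring. C8 now has O7 as a carbonyl oxygen beside ring oxygen O4. C2 now has two ring oxygens on it and is a stereocentre, drawn as a single configuration.

Only the level of the energy changes: the geometries are those of B3LYP-D3(BJ)/def2-SVP; reaction energies are differences between the separate, relaxed molecules of the two sides; all energies are electronic energies in the gas phase. The reaction energy of this step is -36.5 kcal/mol at M06-2X/def2-TZVP, -34.9 kcal/mol at ωB97M-V/def2-TZVP; that is a shift of +1.6 kcal/mol. In this class, with 473 steps counted, the shift has a median of +1.9 kcal/mol, eight of ten from +1.2 kcal/mol to +2.5 kcal/mol; this step, one of those counted, lies inside that span. On a further step of the class, the class's rule gives its reaction energy at ωB97M-V/def2-TZVP as the one at M06-2X/def2-TZVP plus 1.9 kcal/mol, give or take 0.7 kcal/mol, as far as that span reaches from the median; it is the shift's spread that the margin measures: how near either level comes to the true value is another matter. For this step the rule yields -36.5 kcal/mol plus 1.9 kcal/mol, that is -34.6 kcal/mol; the value computed at ωB97M-V/def2-TZVP is -34.9 kcal/mol; 0.3 kcal/mol apart, inside the margin.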